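The forecaster thought first of a ring contraction, in which a five-membered heterocycle would give way to a three-membered lactone. The drawn structures let that be checked. The reactant `C[c:1]1o[c:2](=O)[nH:3][c:5]1O` is a five-membered ring in which C2 carries an exocyclic oxygen and is bonded to the ring oxygen and to N3, C1 carries the methyl group and is bonded to the same ring oxygen, and C5 carries the hydroxyl group. In the product `[H]/[N:3]=[C:5](\O)[C:1]1(C)O[C:2]1=O` the bond C2-C1 forms and N3-C2 breaks, so that C1, C2 and the ring oxygen make a three-membered ring. In the drawn product N3-C5 rises to a double bond, and C5-C1 drops to a single bond. The four reacting atoms C1, C2, N3 and C5 form a four-membered ring at the saddle point.

The forecaster reasoned that the reactant would have to give up its cyclic delocalisation, including the conjugation of the nitrogen lone pair with the carbonyl group. It reasoned that the small ring of the product would be costly to build, and that the new carbon-nitrogen double bond would be a weaker asset than the linkage given up. The forecaster judged that the methyl group on C1 would change the matter hardly at all. The forecaster concluded that the product should lie high above the reactant, and that the small ring would have to be largely assembled before any compensation could set in. The transition state was therefore expected to be late, with the new carbon-carbon bond substantially made and the carbon-nitrogen bond stretched beyond bonding. The barrier was expected to be very high.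

The geometry comes before the energies. The calculation gives C2-C1 at 1.81 Å and N3-C2 at 1.96 Å at the transition state. A word on definitions is needed here: by bond order is meant the Wiberg bond order in the IAO basis, by charge the IAO charge, at B3LYP-D3(BJ)/def2-SVP on the data set's geometries. On how far each bond has come, C2-C1 stands at 42% of its change in bond order at the transition state, and N3-C2 stands at 65% of its change in bond order. In the calculation, the two forming and breaking bonds have made 53% of their change in bond order on average. The two bonds that change order show, in the calculation, N3-C5 with a bond order of 1.47 and C5-C1 with a bond order of 1.24.

For the energies a convention has to be fixed: what follows is electronic energy at B3LYP-D3/TZVP in the gas phase wherever nothing else is named, with each barrier counted from the reactant as the data set optimised it on its own. The energies are the RGD1 data set's own, at B3LYP-D3/TZVP; the set assigned the saddle point to this reaction with a trained classifier and reports no path followed from it at a DFT level; bond orders and charges are ours, at B3LYP-D3(BJ)/def2-SVP on the data set's geometries. The calculation gives a 68.1 kcal/mol barrier in electronic energy at B3LYP-D3/TZVP in the gas phase (above the reactant as the data set optimised it on its own). Between the two sides it gives a reaction energy of 23.4 kcal/mol in electronic energy at B3LYP-D3/TZVP in the gas phase (between the molecules of the two sides, each as the data set optimised it on its own). For the back reaction the calculation gives a 44.6 kcal/mol reverse barrier in electronic energy at B3LYP-D3/TZVP in the gas phase (above the product as the data set optimised it on its own).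

The verdicts can now be taken item by item. On the height of the barrier, the blind forecast of 66.0 kcal/mol for the barrier in electronic energy at B3LYP-D3/TZVP in the gas phase (above the reactant as the data set optimised it on its own) came out 2.1 kcal/mol too low. On the position of the saddle point, the blind forecast that the transition state would be late does not hold: the saddle point is central. On the forming bond, the blind forecast of 1.80 Å for C2-C1 at the transition state came out 0.01 Å too short, which counts as a hit. On the breaking bond, the forecast of 2.10 Å for N3-C2 came out 0.14 Å too long, which counts as a hit.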